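`COc1ccc([C:9](=[O:2])[SiH2:6]C)cc1`

A: Look at the groups around C9 in `COc1ccc([C:9](=[O:2])[SiH2:6]C)cc1>>COc1ccc([C:9][O:2][SiH2:6]C)cc1`. On the left, C9 carries a para-methoxyphenyl ring, a double bond to O2 and a methylsilyl group through Si6. Si6 also bears two hydrogens.

B: What has to change on the way to the right side?

A: Si6-O2 forms and Si6-C9 breaks, while C9-O2 drops to a single bond. C9 ends with two bonds, one to the ring and one to O2.

B: The step drawn here, read from left to right, is a 1,2-shift of silicon from carbon to oxygen in an acylsilane.

A: Then ask what it should cost. The forecaster reasoned that silicon would prefer oxygen over carbon as a partner, and it thought that this exchange would repay part of the price of the lost carbonyl double bond. A carbene should still be costly to make, so the product should lie above the reactant. The forecaster expected the oxygen lone pair and the aryl ring to ease the carbene carbon, and it expected the para-methoxy group to push electron density there as well.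

B: And the climb to the saddle point?

A: The forecaster reasoned that the small methylsilyl group should migrate easily, and it thought that silicon in a hypervalent bridging geometry would keep the barrier in check.

B: Which number do we call the barrier, then?

A: Unless something else is named, barriers are counted from the reactant at its lowest located minimum and given in electronic energy, in the gas phase, at ωB97M-V/def2-TZVP//B3LYP-D3(BJ)/def2-SVP. On that footing the calculation finds a 28.2 kcal/mol barrier above the reactant at its lowest located minimum, in electronic energy at ωB97M-V/def2-TZVP//B3LYP-D3(BJ)/def2-SVP in the gas phase. The blind forecast of 31.0 kcal/mol for the barrier in electronic energy above the reactant at its lowest located minimum at ωB97M-V/def2-TZVP//B3LYP-D3(BJ)/def2-SVP in the gas phase lies 2.8 kcal/mol over the calculated value.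

B: Now the other kinds of energy, beginning with zero-point energy.

A: That kind gives a 27.6 kcal/mol barrier above the reactant at its lowest located minimum, in electronic energy with zero-point energy at ωB97M-V/def2-TZVP//B3LYP-D3(BJ)/def2-SVP in the gas phase.

B: Enthalpy?

A: Here we have a 27.1 kcal/mol barrier above the reactant at its lowest located minimum, in enthalpy at ωB97M-V/def2-TZVP//B3LYP-D3(BJ)/def2-SVP in the gas phase.

B: And free energy?

A: The harmonic treatment at one atmosphere yields a 28.6 kcal/mol barrier above the reactant at its lowest located minimum, in free energy (harmonic, 1 atm) at ωB97M-V/def2-TZVP//B3LYP-D3(BJ)/def2-SVP in the gas phase.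

B: What does the treatment of low modes after Grimme do?

A: Each vibration's entropy is placed between that of a harmonic oscillator and that of a free rotor, the softer the vibration the closer to the rotor, while zero-point energy and enthalpy stay harmonic. With it the calculation has a 28.2 kcal/mol barrier above the reactant at its lowest located minimum, in free energy (low modes after Grimme, 1 atm) at ωB97M-V/def2-TZVP//B3LYP-D3(BJ)/def2-SVP in the gas phase.

B: What about the standard state?

A: The harmonic route at one molar comes to a 28.6 kcal/mol barrier above the reactant at its lowest located minimum, in free energy (harmonic, 1 M) at ωB97M-V/def2-TZVP//B3LYP-D3(BJ)/def2-SVP in the gas phase. The Grimme route at one molar comes to a 28.2 kcal/mol barrier above the reactant at its lowest located minimum, in free energy (low modes after Grimme, 1 M) at ωB97M-V/def2-TZVP//B3LYP-D3(BJ)/def2-SVP in the gas phase.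

B: Is the minimum at the reactant end of the path a starting point of its own?

A: It is, and that start gives a 28.2 kcal/mol barrier above the minimum at the reactant end of the path, in electronic energy at ωB97M-V/def2-TZVP//B3LYP-D3(BJ)/def2-SVP in the gas phase.

B: Where does the step lead?

A: The path ends with a reaction energy of 25.2 kcal/mol between the minima at the two ends of the path, in electronic energy at ωB97M-V/def2-TZVP//B3LYP-D3(BJ)/def2-SVP in the gas phase. The geometry method has a reaction energy of 31.9 kcal/mol between the minima at the two ends of the path, in electronic energy at B3LYP-D3(BJ)/def2-SVP in the gas phase. The two species show a reaction energy of 25.2 kcal/mol between the reactant and the product, each at its lowest located minimum, in electronic energy at ωB97M-V/def2-TZVP//B3LYP-D3(BJ)/def2-SVP in the gas phase. The blind forecast of 18.0 kcal/mol for the reaction energy in electronic energy between the reactant and the product, each at its lowest located minimum at ωB97M-V/def2-TZVP//B3LYP-D3(BJ)/def2-SVP in the gas phase lies 7.2 kcal/mol under the calculated value.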